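`CC(C)/[CH:5]=[S+:8]/[O-:2].c1cc([C:1]#[CH:3])ccn1`

Two new bonds are needed: C5-C1 forms between the carbon end of the sulfur-containing reactant and the substituted carbon of the triple bond, and O2-C3 forms between the oxygen end of that reactant and the terminal carbon of the triple bond. As drawn, nothing is broken outright. At the same atoms, C5-S8 drops to a single bond, and C1-C3 goes from a triple bond to a double bond.

The first reactant, `CC(C)/[CH:5]=[S+:8]/[O-:2]`, is a chain of three heavy atoms, C5, S8 and O2. C5 is double-bonded to S8, S8 carries a formal positive charge, and O2, singly bonded to S8, carries a formal negative charge. C5 bears one hydrogen and an isopropyl group, and across the double bond the isopropyl group stands trans to O2.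

The second reactant, `c1cc([C:1]#[CH:3])ccn1`, is a terminal alkyne. C3 bears a hydrogen, and C1 bears a pyridine ring, attached through the ring carbon opposite the nitrogen.

At the transition state, the reacting atoms C5, S8, O2, C3 and C1 form a ring of five atoms.

The product, `CC(C)[C@H:5]1[S:8][O:2][CH:3]=[C:1]1c1ccncc1`, is a neutral five-membered ring in which the atoms run C5, S8, O2, C3, C1 and back to C5. S8 stands between C5 and O2 and carries no substituent. C5 is a saturated ring carbon that keeps its hydrogen and its isopropyl group, and it is drawn with a defined configuration. C3 keeps its hydrogen and is bonded to O2. C1 keeps the pyridine ring, which stands outside the new ring, on the carbon next to C5.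

For this reaction's class there is a card, counted over 49 reactions that we computed ourselves; as drawn, each is a 1,3-dipolar cycloaddition of a sulfine (a thiocarbonyl oxide) to an alkyne, and each has a path that joins its two ends; all of them are computed here along the path that bonds the substituted carbon of the alkyne to the carbon end of the dipole, and vary in the group trans to the oxygen on the thiocarbonyl S-oxide's hydrogen-bearing carbon and in the group on the triple bond; the card was counted without this reaction, of which the same holds. Energies are electronic energies at ωB97M-V/def2-TZVP//B3LYP-D3(BJ)/def2-SVP in the gas phase; a barrier counts from the separated molecules. Eight of ten barriers of the card lie between 14.8 kcal/mol and 23.4 kcal/mol; the median, 16.8 kcal/mol, is the estimate for this reaction. The card's test on itself: each member is left out in turn and given the median of the others; the mean absolute error is 2.6 kcal/mol, and 53% of the estimates lie within two kcal/mol. Calculated, this reaction's barrier is 19.9 kcal/mol. That lies inside the span of the card's middle eight tenths. The estimate came out 3.1 kcal/mol too low, a miss about as large as the card's mean error of 2.6 kcal/mol. At the saddle point, for C5-C1 eight of ten of the card's reactions have 2.29 Å to 2.43 Å; their median, the estimate, is 2.35 Å, and the calculation gives 2.42 Å, 0.07 Å from it; for O2-C3 eight of ten of the card's reactions have 1.92 Å to 2.09 Å; their median, the estimate, is 2.02 Å, and the calculation gives 1.92 Å, 0.10 Å from it. Which of the two forming bonds is the longer, the estimate has right: C5-C1. Judged by how far the bond changes have come, the transition state is early.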